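Take the groups that sit on the reacting atoms in `CO/[CH:6]=[CH:7]/CCC/[CH:3]=[CH:4]/[C:2](C(F)(F)F)=[CH2:5]>>CO[C@H:6]1[CH2:5][C:2](C(F)(F)F)=[CH:4][C@@H:3]2CCC[C@@H:7]21`. The reactant holds three carbon-carbon double bonds. Two of them form a diene: C5 is double-bonded to C2, C2 is singly bonded to C4, and C4 is double-bonded to C3. The trifluoromethyl group sits on C2, inside the diene, and C5 at its end is a methylene carbon. C4 carries one hydrogen. The third double bond joins C6 and C7. The methoxy group sits on C6, and C7 carries a chain of three methylene groups that ends at C3. The chain links the two reacting parts within one molecule.

As drawn, from left to right, this step is an intramolecular Diels-Alder reaction. C5-C6 and C3-C7 are the new bonds. C2-C4 rises to a double bond, while C5-C2, C4-C3 and C6-C7 each drops to a single bond. The product holds a six-membered ring fused to a five-membered ring, and the three methylene groups belong to the five-membered ring. The methoxy group stays on C6 and the trifluoromethyl group stays on C2. The drawing leaves open the height of the barrier and the timing of the bonds.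

For the numbers that come, energies are given in electronic energy at B3LYP-D3(BJ)/def2-SVP in the gas phase, unless something else is named, and a barrier is counted from the minimum at the reactant end of the path. Throughout, by bond order is meant the Wiberg bond order in the IAO basis. Take the atoms of the two new bonds, C5 with C6 and C3 with C7. 4% into the stretch of the path in which the bonds change, the electronic energy at B3LYP-D3(BJ)/def2-SVP in the gas phase stands at 12.6 kcal/mol above the minimum at the reactant end of the path; C5-C6 is 2.72 Å long (bond order 0.06), C3-C7 is 2.62 Å long (0.06).

Where does the transition state lie? The transition state lies at 44% of the stretch of the path in which the bonds change. Judged by how far the bond changes have come, the transition state is early. The ring fusion there is cis.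

How high does it stand? In the calculation the climb to it is a 22.9 kcal/mol barrier in electronic energy above the minimum at the reactant end of the path at B3LYP-D3(BJ)/def2-SVP in the gas phase. Beside it stands a 27.5 kcal/mol barrier in electronic energy above the minimum at the reactant end of the path at ωB97M-V/def2-TZVP//B3LYP-D3(BJ)/def2-SVP in the gas phase.

Which of C5-C6 and C3-C7 has come further at the transition state? At the transition state, C3-C7 and C5-C6 are about equally far along.

Do the two bonds change together or one after the other? Along the path C3-C7 and C5-C6 change together. The path has a single stage.

Where along the stretch does each reach the midpoint of its change? C5-C6 reaches half of its change at 54% of the stretch of the path in which the bonds change, and C3-C7 reaches half of its change at 52% of that stretch.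

Where do C5-C6 and C3-C7 stand once the energy has passed its top? 51% into the stretch of the path in which the bonds change, the electronic energy at B3LYP-D3(BJ)/def2-SVP in the gas phase stands at 22.1 kcal/mol above the minimum at the reactant end of the path; C5-C6 is 2.21 Å long (bond order 0.44), C3-C7 is 2.15 Å long (0.48). At 51% of that stretch the path is not yet at its end: the energy there lies 58.5 kcal/mol above the minimum at the product end of the path. The step comes with a reaction energy in electronic energy between the minima at the two ends of the path at B3LYP-D3(BJ)/def2-SVP in the gas phase that comes to -36.4 kcal/mol.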